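`CO[C@@H:6]1[C:4](=O)[CH:9]=[C:8]1c1ccco1>>CO/[CH:6]=[C:8](/c1ccco1)[CH:9]=[C:4]=O`

`CO[C@@H:6]1[C:4](=O)[CH:9]=[C:8]1O[Si](C)(C)C>>CO/[CH:6]=[C:8](/O[Si](C)(C)C)[CH:9]=[C:4]=O`

Taken from left to right as drawn, the one reaction is an electrocyclic ring opening of a cyclobutenone to a vinylketene and so is the other.

In both reactions the left-hand side is a cyclobutenone, a four-membered carbon ring with a methoxy group, and the right-hand side is an open-chain vinylketene. The ring is made up of the carbonyl carbon C4, then C9, C8 and C6, with the ring double bond between C9 and C8 and the methoxy group on C6. On the right-hand side the same carbons form the chain C6, C8, C9, C4, and the carbonyl oxygen on C4 now completes the ketene unit. The bond changes are the same in the two reactions. C4-C6 breaks, and the ring is gone. C4-C9 rises to a double bond, C8-C6 rises to a double bond, and C9-C8 drops to a single bond. The one group that differs stands on C8. In the 2-furyl member it is a furan ring, attached through the carbon next to its ring oxygen. In the trimethylsiloxy member it is an oxygen that links C8 to a silicon atom carrying three methyl groups. On each side of each reaction this group is bonded directly to C8, an atom whose bonds change, and stands next to C6 and C9.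

The four reaction energies are electronic energies, computed for the gas phase; lower means further towards the negative; at 1.0 kcal/mol or less apart, two reaction energies are too close to call; one definition serves both members: right-hand side less left-hand side, taken between the reactant and the product, each at its lowest located minimum; the four numbers rest on the structures optimised at B3LYP-D3(BJ)/def2-SVP.

Taken at B3LYP-D3(BJ)/def2-SVP, the reaction energy is -4.2 kcal/mol in the 2-furyl member's case and 3.7 kcal/mol in the trimethylsiloxy member's, so that the 2-furyl member lies 7.9 kcal/mol lower.

The reaction energies at B3LYP-D3(BJ)/def2-TZVP are -4.6 kcal/mol (the 2-furyl member) and 0.9 kcal/mol (the trimethylsiloxy member); the 2-furyl member's reaction energy is the lower of the two, by 5.5 kcal/mol.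

The difference, the trimethylsiloxy member's reaction energy less the 2-furyl member's, is itself a reaction energy: that of a formal exchange, the trimethylsiloxy member's reaction run forwards and the 2-furyl member's run backwards.

Between B3LYP-D3(BJ)/def2-SVP and B3LYP-D3(BJ)/def2-TZVP the shifts in reaction energy are -0.4 kcal/mol for the 2-furyl member, -2.8 kcal/mol for the trimethylsiloxy member; the difference reads +7.9 kcal/mol at B3LYP-D3(BJ)/def2-SVP and +5.5 kcal/mol at B3LYP-D3(BJ)/def2-TZVP and so changes by 2.4 kcal/mol.

From 307 reactions of this class 350 pairs were formed and counted: the median shift of a reaction energy is 1.9 kcal/mol in size, the median change of a difference 0.7 kcal/mol; eight in ten differences change by 1.4 kcal/mol or less; a lower member can be named at B3LYP-D3(BJ)/def2-SVP in 259 pairs: at B3LYP-D3(BJ)/def2-TZVP the same member is lower in 220, the other in none, and the call is too close in 39; this pair is part of that count.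

Looking ahead to the next pair of this class, the difference at B3LYP-D3(BJ)/def2-TZVP can be put equal to the one at B3LYP-D3(BJ)/def2-SVP, a rule that is off by 1.4 kcal/mol or less eight times out of ten; the lower member stays the lower in 220 of 259 pairs that can be ranked; one reaction energy alone shifts by 1.9 kcal/mol in the median, at least double the 0.7 kcal/mol of a difference; the accuracy of either level is not what these counts test.

In this pair the difference changes by 2.4 kcal/mol, outside the rule's 1.4 kcal/mol; and the 2-furyl member keeps the lower reaction energy from B3LYP-D3(BJ)/def2-SVP to B3LYP-D3(BJ)/def2-TZVP.

How often such an estimate holds was counted on some computed cases of the class; for further cases it may hold less often.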